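Question: for `c1csc([C:8]#[N+:6][O-:5])c1.C/[CH:1]=[CH:2]\C(F)(F)F>>C[C@@H:1]1[C:8](c2cccs2)=[N:6][O:5][C@@H:2]1C(F)(F)F`, how high is the barrier, and how far does that number differ from one level of theory to another?

Two bonds have to be made, C8-C1 and O5-C2. C1-C2 drops to a single bond. C8-N6 is drawn triple on the left and double on the right. On the left, the chain C8, N6, O5 stands as one molecule, with the thiophene ring on C8. The second molecule is an alkene, with a methyl group on C1 and a trifluoromethyl group on C2. On the right, the product holds a five-membered ring of C1, C8, N6, O5 and C2. The step drawn here, read from left to right, is a 1,3-dipolar cycloaddition of a nitrile oxide to an alkene. At the saddle point the reacting atoms form a ring of five atoms.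

The saddle point and the minima on both sides were optimised at B3LYP-D3(BJ)/def2-SVP, and each of the five other levels is a single point on those geometries. Three questions are open. How high is the barrier at the geometry's own level? What do the single points give on these structures? And how large is each shift, and in which direction?

For the energies, what follows is electronic energy at B3LYP-D3(BJ)/def2-SVP in the gas phase, with each barrier counted from the separated molecules, wherever nothing else is named. The geometry's own level gives a 9.0 kcal/mol barrier at B3LYP-D3(BJ)/def2-SVP in the gas phase, in electronic energy, above the separated molecules.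

The single points begin with a 17.5 kcal/mol barrier at B3LYP/def2-SVP//B3LYP-D3(BJ)/def2-SVP in the gas phase, in electronic energy, above the separated molecules. The second of them comes to a 7.1 kcal/mol barrier at B3LYP-D3(BJ)/6-31G(d)//B3LYP-D3(BJ)/def2-SVP in the gas phase, in electronic energy, above the separated molecules. A further functional enters with a 12.0 kcal/mol barrier at M06-2X/6-31G(d)//B3LYP-D3(BJ)/def2-SVP in the gas phase, in electronic energy, above the separated molecules. Its next basis set brings a 14.1 kcal/mol barrier at M06-2X/6-311+G(d,p)//B3LYP-D3(BJ)/def2-SVP in the gas phase, in electronic energy, above the separated molecules. The series closes with a 16.9 kcal/mol barrier at M06-2X/def2-TZVP//B3LYP-D3(BJ)/def2-SVP in the gas phase, in electronic energy, above the separated molecules.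

What separates the two sides of the reaction, the open molecules and the ring? The geometry's own level gives a -42.0 kcal/mol reaction energy at B3LYP-D3(BJ)/def2-SVP in the gas phase, in electronic energy, between the separate, relaxed molecules of the two sides. The first two single points give a -34.2 kcal/mol reaction energy at B3LYP/def2-SVP//B3LYP-D3(BJ)/def2-SVP in the gas phase, in electronic energy, between the separate, relaxed molecules of the two sides and a -46.3 kcal/mol reaction energy at B3LYP-D3(BJ)/6-31G(d)//B3LYP-D3(BJ)/def2-SVP in the gas phase, in electronic energy, between the separate, relaxed molecules of the two sides. The remaining three begin with a -53.4 kcal/mol reaction energy at M06-2X/6-31G(d)//B3LYP-D3(BJ)/def2-SVP in the gas phase, in electronic energy, between the separate, relaxed molecules of the two sides. Then come a -48.0 kcal/mol reaction energy at M06-2X/6-311+G(d,p)//B3LYP-D3(BJ)/def2-SVP in the gas phase, in electronic energy, between the separate, relaxed molecules of the two sides and a -45.3 kcal/mol reaction energy at M06-2X/def2-TZVP//B3LYP-D3(BJ)/def2-SVP in the gas phase, in electronic energy, between the separate, relaxed molecules of the two sides.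

Now the shifts of the barrier, taken in the same order of levels. For the first single point, with B3LYP-D3(BJ)/def2-SVP as the reference, B3LYP/def2-SVP//B3LYP-D3(BJ)/def2-SVP gives a barrier, counted from the separated molecules, that is 8.5 kcal/mol higher, in electronic energy in the gas phase. For the second, with B3LYP-D3(BJ)/def2-SVP as the reference, B3LYP-D3(BJ)/6-31G(d)//B3LYP-D3(BJ)/def2-SVP gives a barrier, counted from the separated molecules, that is 1.9 kcal/mol lower, in electronic energy in the gas phase. Turning to the further functional, with B3LYP-D3(BJ)/def2-SVP as the reference, M06-2X/6-31G(d)//B3LYP-D3(BJ)/def2-SVP gives a barrier, counted from the separated molecules, that is 3.0 kcal/mol higher, in electronic energy in the gas phase. With its next basis set, with B3LYP-D3(BJ)/def2-SVP as the reference, M06-2X/6-311+G(d,p)//B3LYP-D3(BJ)/def2-SVP gives a barrier, counted from the separated molecules, that is 5.1 kcal/mol higher, in electronic energy in the gas phase. For the last single point of the series, with B3LYP-D3(BJ)/def2-SVP as the reference, M06-2X/def2-TZVP//B3LYP-D3(BJ)/def2-SVP gives a barrier, counted from the separated molecules, that is 7.9 kcal/mol higher, in electronic energy in the gas phase.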